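The question is which bonds change between the labelled atoms of `C/[N+:1]([CH2-:2])=[CH:5]/C#N.CS[C:9]#[CH:4]>>CS[C:9]1=[CH:4][CH2:2][N:1](C)[C@@H:5]1C#N`, and what barrier the calculation gives for this step. The ylide `C/[N+:1]([CH2-:2])=[CH:5]/C#N` carries a cyano group and one hydrogen on C5, a methyl group on N1 and two hydrogens on C2. N1 bears the formal positive charge and C2 the formal negative charge; N1 is drawn with a double bond to C5 and a single bond to C2. The alkyne `CS[C:9]#[CH:4]` has a methylthio group on C9, attached through sulfur, and one hydrogen on C4, and a triple bond joins C9 to C4. As drawn, from left to right, this step is a 1,3-dipolar cycloaddition of an azomethine ylide to an alkyne.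

The ylide reacts at its two carbons, C2 and C5, with N1 standing between them, and the alkyne reacts at C9 and C4. Two bonds form. C5-C9 joins the carbon with the cyano group to the carbon with the methylthio group. C2-C4 joins the methylene end of the ylide to the alkyne carbon with the hydrogen. C9-C4 drops to a double bond. The product `CS[C:9]1=[CH:4][CH2:2][N:1](C)[C@@H:5]1C#N` holds a new five-membered ring made of N1, C2, C4, C9 and C5. In this ring C9 bears the methylthio group, C4 its one hydrogen and C2 two hydrogens, while C5 bears the cyano group and a hydrogen and is drawn as a stereocentre. N1 bears the methyl group and three single bonds, and the product is neutral as drawn.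

The geometries come from B3LYP-D3(BJ)/def2-SVP; the barriers, electronic energies in the gas phase, count from the complex of the two partners. From the separated molecules this step's barrier at M06-2X/def2-TZVP reads 1.3 kcal/mol; they first bind to a complex 5.2 kcal/mol below them, and from that complex the barriers here are counted. The barrier of this step: 6.5 kcal/mol at M06-2X/def2-TZVP; 5.8 kcal/mol at ωB97M-V/def2-TZVP; the move, -0.7 kcal/mol. The 137 steps of its class computed alike show -0.5 kcal/mol in the median for that change, eight of ten between -0.9 kcal/mol and -0.2 kcal/mol: this step lies inside that span. In eight of ten or more of these steps the class's median, added to the barrier at M06-2X/def2-TZVP, gave the barrier at ωB97M-V/def2-TZVP to within 0.4 kcal/mol: on a next step of the class computed alike allow for that much. On this step itself 6.5 kcal/mol with the median added gives 6.0 kcal/mol, 0.2 kcal/mol from the 5.8 kcal/mol at ωB97M-V/def2-TZVP: within that allowance; taken as it is, the barrier at M06-2X/def2-TZVP misses that at ωB97M-V/def2-TZVP by 0.7 kcal/mol; this step is one of the 137 steps counted.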